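Let us start with the two partners on the board and read what sits where. In `[CH:3]#[N+:7][CH2-:5]` there is a chain of three heavy atoms: C3 carries one hydrogen and a triple bond to N7, N7 carries the formal positive charge, and C5, a methylene end, carries the formal negative charge. In `[CH2:9]=[C:2](C)C1OCCO1` the double bond joins C2 and C9. C2 carries a methyl group and the dioxolane ring, and C9 is a methylene end with only its two hydrogens. Written with labels on the reacting atoms, the step is `[CH:3]#[N+:7][CH2-:5].C[C:2](C1OCCO1)=[CH2:9]>>C[C@:2]1(C2OCCO2)[CH:3]=[N:7][CH2:5][CH2:9]1`. As drawn, from left to right, this step is a 1,3-dipolar cycloaddition of a nitrile ylide to an alkene.

Reading across the arrow, C3-C2 forms and C5-C9 forms, so a ring closes through C2, C3, N7, C5 and C9. C2-C9 drops to a single bond, and C3-N7 drops from a triple to a double bond. C2 now has four carbon neighbours: the methyl carbon, the dioxolane carbon, C3 and C9. The dioxolane ring has five atoms, two of them oxygen, and it comes through the step unchanged.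

What the drawing leaves open is the path between the two ends, and we follow it from the reactant end. Here the level is B3LYP-D3(BJ)/def2-SVP in the gas phase, energies are told in electronic energy and a barrier is measured from the complex of the two partners, save where something else is named. By bond order is meant the Wiberg bond order in the IAO basis.

Take the pair C3 and C2 and the pair C5 and C9: 3% of the way along the stretch of the path in which the bonds change, the electronic energy at B3LYP-D3(BJ)/def2-SVP in the gas phase lies 7.0 kcal/mol above the complex of the two partners; C3-C2 measures 2.76 Å (bond order 0.05), C5-C9 measures 2.86 Å (0.06).

Where does the transition state lie? The transition state comes at 34% of the stretch of the path in which the bonds change. C3 with C2 and C5 with C9 are again the atoms to read there: 34% of the way along the stretch of the path in which the bonds change, the electronic energy at B3LYP-D3(BJ)/def2-SVP in the gas phase lies 10.5 kcal/mol above the complex of the two partners; C3-C2 measures 2.41 Å (bond order 0.21), C5-C9 measures 2.52 Å (0.24). The climb to the transition state comes out as a 10.5 kcal/mol barrier above the complex of the two partners, in electronic energy at B3LYP-D3(BJ)/def2-SVP in the gas phase. Beside it stands an 11.7 kcal/mol barrier above the complex of the two partners, in electronic energy at ωB97M-V/def2-TZVP//B3LYP-D3(BJ)/def2-SVP in the gas phase.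

How far have the bond changes come by then? Judged by how far the bond changes have come at the transition state, 23% on average (under 40% early, over 60% late), the transition state is early; the per cent of the stretch says where it lies on the way, which is another measure. Which of the two new bonds, C3-C2 or C5-C9, has come further at the transition state? At the transition state, C5-C9 and C3-C2 are about equally far along. And across the stretch, do C3-C2 and C5-C9 change together or one after the other? Along the path C5-C9 and C3-C2 change together. Where does each of them reach its midpoint? C3-C2 is half changed at 55% of the stretch of the path in which the bonds change, and C5-C9 is half changed at 52% of that stretch. As for the shape of the path, the path runs in one stage.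

The point at 34% of the stretch of the path in which the bonds change is not the path's end: its energy stands 75.3 kcal/mol above the minimum at the product end of the path. The calculation gives a -64.8 kcal/mol reaction energy between the minima at the two ends of the path, in electronic energy at B3LYP-D3(BJ)/def2-SVP in the gas phase. On the same geometries the more reliable ωB97M-V/def2-TZVP gives this step a reaction energy of -72.4 kcal/mol.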